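What does a phenylthio group do to the barrier when `C[C@]12C[C@H](Sc3ccccc3)[C@H](N=N1)N=N2` loses dinitrogen?

Good question, and we can take it slowly, starting with the drawing. With labels, the step is `C[C@:6]12C[C@H](Sc3ccccc3)[C@H:3]([N:5]=[N:9]1)[N:7]=[N:8]2>>C[C:6]1=[N:9][N:5]=[CH:3][C@@H](Sc2ccccc2)C1.[N:7]#[N:8]`. C6 carries a methyl group and is bonded to N8 and N9. C3 carries a hydrogen and is bonded to N5 and N7. Two azo bridges, N5-N9 and N7-N8, join these two carbons. Two bonds break, C6-N8 and N7-C3, and N7 and N8 leave as dinitrogen.

Now look for the varied group. It stands on neither C3 nor C6. It sits on the ring carbon next to C3, and a methylene links that carbon to C6. In the hydrogen member, `C[C@]12CC[C@H](N=N1)N=N2`, the same position is a plain methylene.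

What would one expect from the drawing alone? The forecaster reasoned that the group touches no breaking bond and would act only indirectly. It expected sulfur next to C3 to ease any electron deficiency or radical character developing at C3. It thought the sulfur lone pairs would help with this. It expected the phenylthio member to have the lower barrier, and it guessed a size for the gap.

Unless something else is named, an energy here is an electronic energy at ωB97M-V/def2-TZVP on geometries from B3LYP-D3(BJ)/def2-SVP in the gas phase, and a barrier is counted from the reactant at its lowest located minimum. The blind forecast that the phenylthio member would have the lower barrier holds: the barrier in electronic energy above the reactant at its lowest located minimum at ωB97M-V/def2-TZVP//B3LYP-D3(BJ)/def2-SVP in the gas phase for the phenylthio member, 11.3 kcal/mol, is lower than that for the hydrogen member, 12.9 kcal/mol. For the size of the gap, the blind forecast of 1.5 kcal/mol for the gap by which the phenylthio member would lie below the other, both barriers taken in electronic energy above the reactant at its lowest located minimum at ωB97M-V/def2-TZVP//B3LYP-D3(BJ)/def2-SVP in the gas phase, came out 0.1 kcal/mol too small, which counts as a hit. From one member to the other, the barrier in electronic energy above the reactant at its lowest located minimum at ωB97M-V/def2-TZVP//B3LYP-D3(BJ)/def2-SVP in the gas phase of the phenylthio member lies 1.6 kcal/mol below that of the hydrogen member.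

Now we can open up each transition state. The group stands beside C3. The bonds to ask about are N7-C3 and then C6-N8. The bond orders are of Wiberg's kind, in the IAO basis, at B3LYP-D3(BJ)/def2-SVP. C6-N8 and N7-C3 are about equally far along at the transition state of the phenylthio member, and C6-N8 at the transition state of the phenylthio member, 1.80 Å, and N7-C3, 1.80 Å, are about the same. For the other member, at the transition state of the hydrogen member, C6-N8 and N7-C3 are about equally far along. Setting the pair side by side, the two members are about the same in the C6-N8 distance, the N7-C3 distance, the share of its change in bond order that C6-N8 has made and the share of its change in bond order that N7-C3 has made, all at the transition state. On the position along the path, the transition state is central in both members.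

Next, the drawn products. N7 and N8 depart as dinitrogen, C6-N9 and C3-N5 each rise to a double bond, and N5-N9 drops to a single bond. At the end of the step, the reaction energy in electronic energy between the separate, relaxed molecules of the two sides at ωB97M-V/def2-TZVP//B3LYP-D3(BJ)/def2-SVP in the gas phase for the phenylthio member, -37.9 kcal/mol, is lower than that for the hydrogen member, -35.4 kcal/mol.

One more comparison is worth your attention, taken on the method that supplied the geometries: the barrier in electronic energy above the reactant at its lowest located minimum at B3LYP-D3(BJ)/def2-SVP in the gas phase for the phenylthio member, 8.4 kcal/mol, is lower than that for the hydrogen member, 9.8 kcal/mol.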